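Student: What happens to this lactone ring as it gives up carbon dioxide, and how high is the barrier?

Tutor: Start with the drawing: `CO[C:2]1=[C:3](c2ccccn2)[CH2:9][O:6][C:7](=O)[CH2:4]1>>CO[C:2]([C:3](c1ccccn1)=[CH2:9])=[CH2:4].O=[C:7]=[O:6]`. C2 carries a methoxy group and is double-bonded to C3, and C3 carries a pyridyl group. C9 is a methylene group between C3 and the ring oxygen O6. C4 is a methylene group between C2 and C7, the carbonyl carbon. The ring as drawn is six-membered. As drawn, from left to right, this step is a retro-hetero-Diels-Alder loss of carbon dioxide from a 3,6-dihydro-2-pyranone to a diene. C4-C7 and C9-O6 break, C4-C2 rises to a double bond, C3-C9 rises to a double bond, O6-C7 rises to a double bond, and C2-C3 drops to a single bond.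

From the structures one would expect C9-O6 to stretch first. The forecaster reasoned that the methoxy group on C2 would feed electron density through the double bond to C9. It reasoned that a stretched C9-O6 would leave an allyl-cation-like fragment and a carboxylate-like departing group. It mistakenly thought that the pyridyl group on C3 should help to spread the charge, but C3 is the middle carbon of the allyl unit, where a group cannot take up the charge by conjugation. The forecaster argued that breaking C4-C7 early would place charge on C4 with less help. It expected C4-C7 to let go only after the saddle, in a path of two recognisable stages through a single transition state. The forecaster pictured the first stage as polar cleavage of C9-O6 and the second as release of carbon dioxide. It judged that one bond running ahead of the other would still leave the transition state central. The forecaster reasoned that the methoxy group and, on the mistaken premise about spreading the charge, the pyridyl group would stabilise the polar transition structure and so lower the barrier.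

Now follow the path. Energies are given in electronic energy at B3LYP-D3(BJ)/def2-SVP in the gas phase, unless something else is named, and a barrier is counted from the minimum at the reactant end of the path. The bond orders are of Wiberg's kind, in the IAO basis and the charges are IAO charges. Watch C4-C7 and C9-O6 along the way: 1% into the stretch of the path in which the bonds change, the electronic energy at B3LYP-D3(BJ)/def2-SVP in the gas phase stands at 11.8 kcal/mol above the minimum at the reactant end of the path; C4-C7 is 1.53 Å long (bond order 0.93), C9-O6 is 1.59 Å long (0.83).

Do these two bonds change together or one after the other? The blind forecast that C9-O6 would change before C4-C7 along the path holds: along the path C9-O6 changes before C4-C7. C9-O6 is half changed at 34% of the stretch of the path in which the bonds change, and C4-C7 is half changed at 65% of that stretch. For the shape of the path, the blind forecast that the path would run in two stages does not hold: the path runs in one stage.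

Where does the transition state lie? The transition state lies at 49% of the stretch of the path in which the bonds change. The blind forecast that the transition state would be central holds: judged by how far the bond changes have come at the transition state, 50% on average (under 40% early, over 60% late), the transition state is central; the per cent of the stretch says where it lies on the way, which is another measure.

How high is the climb? The calculation arrives at a barrier in electronic energy above the minimum at the reactant end of the path at ωB97M-V/def2-TZVP//B3LYP-D3(BJ)/def2-SVP in the gas phase that comes to 36.1 kcal/mol. The path itself shows a barrier in electronic energy above the minimum at the reactant end of the path at B3LYP-D3(BJ)/def2-SVP in the gas phase that comes to 32.9 kcal/mol. The blind forecast of 32.0 kcal/mol for the barrier in electronic energy above the minimum at the reactant end of the path at B3LYP-D3(BJ)/def2-SVP in the gas phase was 0.9 kcal/mol too low, which counts as a hit.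

Turn once more to C4-C7 and C9-O6 at the saddle: 49% into the stretch of the path in which the bonds change, the electronic energy at B3LYP-D3(BJ)/def2-SVP in the gas phase stands at 32.9 kcal/mol above the minimum at the reactant end of the path; C4-C7 is 1.70 Å long (bond order 0.69), C9-O6 is 2.25 Å long (0.25). At 49% of that stretch the path is not yet at its end: the energy there lies 33.3 kcal/mol above the minimum at the product end of the path. The step as a whole carries a reaction energy in electronic energy between the minima at the two ends of the path at B3LYP-D3(BJ)/def2-SVP in the gas phase that comes to -0.4 kcal/mol.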